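Which bonds have to go, and which have to change? Reading `O=[C:1]1[O:2][C@H:9]2C[C@@H:7]12>>O=[C:1]=[CH:7]C[CH:9]=[O:2]`, two bonds are at stake: C9-C7 breaks and C1-O2 breaks. Between heavy atoms there is no new link. C1-C7 rises to a double bond, and O2-C9 rises to a double bond. The reactant `O=[C:1]1[O:2][C@H:9]2C[C@@H:7]12` holds C1, O2, C9 and C7 in a ring of four atoms, and C9 and C7 also share a ring of three atoms with the methylene carbon. The product `O=[C:1]=[CH:7]C[CH:9]=[O:2]` is an open chain, still held as one molecule by that methylene carbon. The four reacting atoms therefore make up the ring of the transition state.

What would somebody expect who sees only these drawings? The forecaster mistook the acyl-oxygen bond for the weaker and more polarizable of the two (it is the more polar, but the strained carbon-carbon bond is the weaker), and reasoned that stretching the acyl-oxygen bond should build up dipolar character, and that the shared carbon-carbon bond should then quench this as it lengthens. From that the forecaster expected a transition state in which the carbon-oxygen distance is well extended while the carbon-carbon distance is only somewhat stretched from its single-bond value. For the barrier, the forecaster started from what the opening of an ordinary four-membered lactone should cost and expected the fused small rings to reduce that cost substantially. On the position, the forecaster weighed an expected large driving force against a carbon-oxygen bond expected to be far along, and settled on a central transition state.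

What has to be known to test this? To begin with, the starting distances. At B3LYP-D3(BJ)/def2-SVP in the gas phase, the geometry has C9-C7 at 1.51 Å at the reactant end of the path and C1-O2 at 1.39 Å. Then the distances at the saddle point, where this level gives C9-C7 at 1.90 Å and C1-O2 at 1.76 Å at the transition state.

Do lengths alone say how much bonding is left? Bond orders answer that question directly: the Wiberg bond order (IAO basis) of C9-C7 at the transition state, 0.43, and that of C1-O2, 0.46, are about the same. Counted as progress, C9-C7 has come 54% of the way from its reactant to its product Wiberg bond order at the transition state, and C1-O2 has come 56% of the way from its reactant to its product Wiberg bond order. The two bonds that are kept show up as C1-C7 with a Wiberg bond order (IAO basis) of 1.31 and O2-C9 with a Wiberg bond order (IAO basis) of 1.26. How evenly do the four changes run? The calculation gives a synchronicity of 0.98 at the transition state, and the path runs in one stage.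

Is there the dipolar character that the forecaster had in mind? The charges are what can be consulted. On oxygen the calculation finds an IAO charge of -0.38 e on O2 at the reactant end of the path and an IAO charge of -0.46 e on O2 at the transition state. On the acyl carbon it finds an IAO charge of 0.52 e on C1 at the reactant end of the path and an IAO charge of 0.48 e on C1 at the transition state. For the carbon that becomes the aldehyde carbon, the values are an IAO charge of 0.09 e on C9 at the reactant end of the path and an IAO charge of 0.25 e on C9 at the transition state.

Only now the energies. What does the climb cost? This level of theory gives a barrier of 23.1 kcal/mol in electronic energy above the minimum at the reactant end of the path. And what lies at the other end? There the model gives a reaction energy of -14.1 kcal/mol in electronic energy.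

With these numbers at hand each guess can be taken in turn. On the carbon-carbon distance: the blind forecast of 1.80 Å for C9-C7 at the transition state came out 0.10 Å too short, which counts as a hit. On the carbon-oxygen distance: the forecast of 2.05 Å for C1-O2 came out 0.29 Å too long. On the energy: the blind forecast of 28.0 kcal/mol for the barrier in electronic energy above the minimum at the reactant end of the path came out 4.9 kcal/mol too high. On where the saddle point sits: the blind forecast that the transition state would be central holds: the transition state is central.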